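Which groups sit on the atoms that react? In `COC(=O)c1ccc([C:3]#[CH:6])cc1.C[S:2][OH:1]>>COC(=O)c1ccc(/[CH:3]=[CH:6]/[S@:2](C)=[O:1])cc1`, C3 is the alkyne carbon bonded directly to the benzene ring, and C6 is the terminal alkyne carbon, which carries one hydrogen of its own. The ring bears a methyl ester group para to C3. In the second molecule on the left, S2 carries a methyl group and O1, and O1 carries H1.

The step drawn here, read from left to right, is a syn addition of a sulfenic acid to an alkyne over five centres, giving the vinyl sulfoxide.

What are the molecules on the two sides? On the left stand two molecules: an aryl alkyne whose ester group lies at the far end of the ring from the triple bond, and the sulfenic acid, the smaller partner, with its hydroxyl group on sulfur. On the right stands one molecule that contains the atoms of both.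

Which bonds are new, and which are gone? The product side has two new bonds, C3-H1 and C6-S2, and O1-H1 is gone. H1 passes from O1 to C3, the carbon bearing the ring, while sulfur bonds to the terminal carbon C6. C3-C6 is drawn triple on the left and double on the right.

What sits at the reacting atoms on the product side? C3 carries the ring and the former H1, and C6 carries its own hydrogen and S2. As drawn, the ring and S2 stand on opposite sides of the double bond. S2 carries the methyl group and a doubly bonded O1, which has no hydrogen, and the drawing gives sulfur one definite configuration.

The comparison is of electronic energies in the gas phase; one set of geometries, optimised at B3LYP-D3(BJ)/def2-SVP, serves both levels; by reaction energy is meant the difference between the separate, relaxed molecules of the two sides. This step's reaction energy is -20.8 kcal/mol at B3LYP/def2-SVP and -26.5 kcal/mol at B3LYP-D3(BJ)/def2-SVP; the shift is -5.7 kcal/mol. Within the class, over 289 counted steps, the median shift is -7.2 kcal/mol and eight of ten fall between -9.7 kcal/mol and -5.6 kcal/mol; among those counted, this step lies inside that span. As to a further step of the class, the estimate of the reaction energy at B3LYP-D3(BJ)/def2-SVP is the value at B3LYP/def2-SVP less 7.2 kcal/mol, allowing 2.5 kcal/mol, that span's farthest reach from its median; the margin tells how well the one level can stand in for the other in this class, not how accurate either is. This step by the rule: -20.8 kcal/mol less 7.2 kcal/mol comes to -28.0 kcal/mol, against -26.5 kcal/mol at B3LYP-D3(BJ)/def2-SVP; the difference, 1.5 kcal/mol, is inside the margin.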